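At the reactant end of the path I have two partners in one complex, and this is the reaction as drawn: `C=C[O-:4].C1C[C:6](=[O:9])[CH:3]=[CH:7]C1>>C=C[O:4][C@@H:7]1CCC[C:6]([O-:9])=[CH:3]1`. The small partner, `C=C[O-:4]`, has two carbons joined by a double bond, with a negatively charged oxygen, O4, on one of them. The other partner, `[O:9]=[C:6]1[CH:3]=[CH:7]CCC1`, is a six-membered ring ketone. Walking round that ring from the carbonyl, C6 carries O9 as a double-bonded oxygen, C6 is joined to C3, and C3 is double-bonded to C7; three plain methylene carbons close the ring back to C6.

On the right-hand side of the drawing O4 sits on C7, and that is the one bond drawn as new: O4-C7 forms. Nothing in the drawing breaks outright. C7-C3 drops to a single bond, C3-C6 rises to a double bond, and C6-O9 drops to a single bond. The negative charge, drawn on O4 on the left, is drawn on O9 on the right, and O4 now links the two-carbon unit to the ring. C7 ends up carrying a hydrogen, O4 and two ring carbons.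

The step drawn here, read from left to right, is a conjugate addition to an unsaturated carbonyl compound.

The drawing gives me the bonds and leaves the energies open, and those come from a calculation. Unless something else is named, an energy here is an electronic energy at B3LYP-D3(BJ)/ma-def2-SVP (with p functions on hydrogen) in a conductor-like polarizable continuum model of dimethyl sulfoxide and a barrier is counted from the complex of the two partners; the geometries were optimised in that medium too. The bond orders are of Wiberg's kind, in the IAO basis. The path runs in one stage.

The bond to watch on the climb is O4-C7: the point at 51% of the stretch of the path in which the bonds change has an electronic energy at B3LYP-D3(BJ)/ma-def2-SVP (with p functions on hydrogen) in a conductor-like polarizable continuum model of dimethyl sulfoxide of 4.2 kcal/mol above the complex of the two partners, with 2.22 Å for O4-C7 (bond order 0.19). Where along the stretch does O4-C7 reach the middle of its change? O4-C7 has made half of its change by 73% of the stretch of the path in which the bonds change. Where does the transition state lie? The transition state is reached at 80% of that stretch. Look again at O4 and C7: the point at 80% of the stretch of the path in which the bonds change has an electronic energy at B3LYP-D3(BJ)/ma-def2-SVP (with p functions on hydrogen) in a conductor-like polarizable continuum model of dimethyl sulfoxide of 6.7 kcal/mol above the complex of the two partners, with 1.83 Å for O4-C7 (bond order 0.49).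

How high is the climb to that transition state? The calculation gives a barrier of 6.7 kcal/mol in electronic energy above the complex of the two partners at B3LYP-D3(BJ)/ma-def2-SVP (with p functions on hydrogen) in a conductor-like polarizable continuum model of dimethyl sulfoxide. Beside it stands a barrier of 6.7 kcal/mol in electronic energy above the complex of the two partners at ωB97M-V/def2-TZVP//B3LYP-D3(BJ)/ma-def2-SVP (with p functions on hydrogen) in a conductor-like polarizable continuum model of dimethyl sulfoxide.

How far has the forming bond come at the transition state? At the transition state the forming bond stands at 62% of its change in bond order; under 40% counts as early and over 60% as late, so it is late; the per cent of the stretch measures something else, the place on the way.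

The path goes on beyond the point at 80% of the stretch of the path in which the bonds change: the energy there is still 2.4 kcal/mol above the minimum at the product end of the path. The step has a reaction energy that comes to 4.3 kcal/mol in electronic energy between the minima at the two ends of the path at B3LYP-D3(BJ)/ma-def2-SVP (with p functions on hydrogen) in a conductor-like polarizable continuum model of dimethyl sulfoxide.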